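Student: How does this reaction run, bond by bond: `O=[S:8]1(=O)[CH2:9][CH:7]=[CH:6][CH:2]=[C:3](c2ccco2)[CH2:10]1>>O=[S:8]=O.c1coc([C:3](/[CH:2]=[CH:6]\[CH:7]=[CH2:9])=[CH2:10])c1`?

Tutor: Start with what is drawn. S8 carries two oxygens and sits in a seven-membered ring, between the two methylene carbons C9 and C10. C10 is joined to C3, and C3 bears the furan ring. C9 is joined to C7, a ring carbon with only a hydrogen on it. Two bonds break, C9-S8 and C10-S8, and sulfur leaves with its two oxygens. In the drawn chain, C9-C7, C6-C2 and C3-C10 each rise to a double bond, and C7-C6 and C2-C3 each drop to a single bond.

As drawn, from left to right, this step is a cheletropic loss of sulfur dioxide from a 2,7-dihydrothiepine 1,1-dioxide to a hexa-1,3,5-triene whose middle double bond is cis along the chain.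

Now take the view from the structures alone. The forecaster reasoned that two bonds to sulfur must stretch with little bond formation to repay them until late, and it expected a considerable climb to remain on that account. The two bonds on sulfur would differ. The forecaster argued, mistakenly, that partial cleavage of C10-S8 would place radical or allylic character on a carbon that the furan ring could delocalize; the furan sits on C3, the middle carbon of that allyl unit, where it cannot do so. C9 would have only the unsubstituted C7 beside it. The forecaster expected C10-S8 to stretch first and C9-S8 to follow. The forecaster pictured a single step, with one transition state and no intermediate. The forecaster reasoned that a roughly thermoneutral reaction would have a transition state neither very early nor very late, and it concluded that the position would be central.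

For the energies, the level is B3LYP-D3(BJ)/def2-SVP in the gas phase and the energies are given in electronic energy, unless something else is named; a barrier is counted from the minimum at the reactant end of the path. By bond order is meant the Wiberg bond order in the IAO basis.

Keep your eye on the two bonds at S8, C9-S8 and C10-S8. At 26% of the stretch of the path in which the bonds change the electronic energy at B3LYP-D3(BJ)/def2-SVP in the gas phase is 13.9 kcal/mol above the minimum at the reactant end of the path, with C9-S8 at 2.26 Å (bond order 0.44), C10-S8 at 1.91 Å (0.66).

Do the two bonds change together or one after the other? The blind forecast that C10-S8 would change before C9-S8 along the path does not hold: along the path C9-S8 changes before C10-S8. In figures, C9-S8 reaches half of its change at 32% of the stretch of the path in which the bonds change, and C10-S8 reaches half of its change at 54% of that stretch.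

Where does the transition state lie? The transition state comes at 50% of that stretch. C9-S8 is further along than C10-S8 at the transition state. The blind forecast that the transition state would be central holds: judged by how far the bond changes have come at the transition state, 59% on average (under 40% early, over 60% late), the transition state is central; the per cent of the stretch says where it lies on the way, which is another measure.

How high is that transition state? The calculation gives a barrier in electronic energy above the minimum at the reactant end of the path at ωB97M-V/def2-TZVP//B3LYP-D3(BJ)/def2-SVP in the gas phase that comes to 35.3 kcal/mol. The level of the geometry gives a barrier in electronic energy above the minimum at the reactant end of the path at B3LYP-D3(BJ)/def2-SVP in the gas phase that comes to 18.4 kcal/mol. The blind forecast of 28.0 kcal/mol for the barrier in electronic energy above the minimum at the reactant end of the path at B3LYP-D3(BJ)/def2-SVP in the gas phase came out 9.6 kcal/mol too high.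

As for the course of the path, the blind forecast that the path would run in one stage holds: the path has a single stage.

Now return to S8 and its two carbons, C9 and C10. At 98% of the stretch of the path in which the bonds change the electronic energy at B3LYP-D3(BJ)/def2-SVP in the gas phase is 13.2 kcal/mol above the minimum at the reactant end of the path, with C9-S8 at 3.00 Å (bond order 0.02), C10-S8 at 2.66 Å (0.11).

The point at 98% of that stretch is not the path's end: its energy stands 2.4 kcal/mol above the minimum at the product end of the path. The calculation puts the whole step at a 10.8 kcal/mol reaction energy in electronic energy between the minima at the two ends of the path at B3LYP-D3(BJ)/def2-SVP in the gas phase. At this level and between these minima, the step is more uphill than the roughly thermoneutral reaction that the forecaster expected. Oxidised sulfur needs a larger basis than def2-SVP. With the geometries unchanged, a better level, ωB97M-V/def2-TZVP, gives this step a reaction energy of +21.1 kcal/mol.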